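`C[C:9](=O)[C@@H:6](N)[C:5](N)=[O:3]`

Bonds to make and break: C9-O3 has to form and C6-C9 has to break, in `C[C:9](=O)[C@@H:6](N)[C:5](N)=[O:3]>>C[C:9](=O)[O:3]/[C:5](N)=[CH:6]/N`. Its class: steps of two public data sets, computed anew, in which bonds between the same elements form, break and change their order in the same pattern.

The reactant is a short open chain, neutral, and the product holds the same atoms, so this is an isomerisation. Going along the chain: C9 is a ketone carbon, with a methyl group and its own carbonyl oxygen, and it is tied to C6. C6 is a stereocentre as drawn and carries one hydrogen, an amino group, C9 and C5. C5 is the carbon of a primary amide, with O3 as its carbonyl oxygen and an amino group of its own. O3 and C9 stand three bonds apart in the reactant, through C5 and C6.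

Note for later: no bond to hydrogen is among the changes, and each amino group stays on its carbon. The methyl group and the carbonyl oxygen stay on C9 as well. The acetyl group changes partner, giving up carbon C6 for oxygen O3. C5-O3 drops to a single bond and C6-C5 rises to a double bond. At the saddle point the reacting atoms C9, C6, C5 and O3 form a ring of four atoms. New in the product are an ester link, with O3 bridging C9 and C5, and the double bond between C5 and C6. C5 now bears O3 and its amino group, while C6 bears its hydrogen and its amino group and has stopped being a stereocentre.

Both barriers are electronic energies in the gas phase, counted from the minimum at the reactant end of the path, on geometries from B3LYP-D3(BJ)/def2-SVP. At B3LYP/def2-SVP this step's barrier is 55.3 kcal/mol, at B3LYP-D3(BJ)/def2-SVP 55.7 kcal/mol: a move by +0.4 kcal/mol. In its class, 241 steps computed alike, the same change comes to +0.3 kcal/mol in the median and to between -0.4 kcal/mol and +0.7 kcal/mol in eight of ten: this step lies inside that span. The class's median move, +0.3 kcal/mol, is small: what counts on a next step of this class computed alike is the allowance: the barrier at B3LYP/def2-SVP with the median added came within 0.7 kcal/mol of the barrier at B3LYP-D3(BJ)/def2-SVP in eight of ten or more of these steps. This step's own sum, 55.6 kcal/mol, misses its barrier at B3LYP-D3(BJ)/def2-SVP by 0.1 kcal/mol: within the allowance; taken as it is, the barrier at B3LYP/def2-SVP misses that at B3LYP-D3(BJ)/def2-SVP by 0.4 kcal/mol; this step is itself among the 241 steps counted.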